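Seeing `CC[C@@]1(C(=O)OC)C[C@:8]2(C)[N:9]=[CH:5][C@H:1]1[N:4]=[N:3]2>>CC[C@@]1(C(=O)OC)C[C:8](C)=[N:9][CH:5]=[CH:1]1.[N:4]#[N:3]`, the forecaster thought of the azo unit and the imine unit as held across from each other in the ring through C8, N3, N4, C1, C5 and N9.

As drawn, from left to right, this step is a retro-Diels-Alder loss of dinitrogen from the bicyclic adduct of an azine and an alkene.

Reading the drawing slowly, for my own later use. The reactant is bicyclic. N3 and N4 are joined by a double bond, and each is bonded to one bridgehead carbon: N3 to C8 and N4 to C1. C8 carries a methyl group and is also bonded to N9, which is double-bonded to C5. C1 carries a hydrogen and is bonded to C5 and to the quaternary carbon that bears the ethyl and ester groups. A methylene links that quaternary carbon to C8. C8-N3 and N4-C1 break, and N3 and N4 leave as dinitrogen. In the drawn product C8-N9 rises to a double bond, C1-C5 rises to a double bond, N3-N4 rises to a triple bond, and C5-N9 drops to a single bond.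

Three things to estimate from this alone: how far each of the two bonds stretches at the saddle point, where that saddle point sits on the path, and how high it stands.

The forecaster reasoned that loosening C8-N3 would put positive or radical character on a tertiary carbon beside the lone pair of N9. That bond should stretch the further of the two at the transition state. C1 was thought to be a secondary carbon less able to carry charge or spin, so N4-C1 should stretch only moderately. The forecaster expected the loss of dinitrogen to be strongly exothermic, and it expected an early transition state with both bonds short of broken. It reasoned that nitrogen loss from a cyclic azo unit fused to an imine should be easy, and it guessed the barrier from that.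

Now the calculation, and the saddle point itself, where the optimised structure has a single imaginary frequency of 495i cm-1. The path has a single stage.

Take the stretching on the methyl side of the ring: the reactant minimum has a C8-N3 distance of 1.52 Å at the reactant end of the path, and the saddle point has a C8-N3 distance of 1.82 Å at the transition state. The forecast of 2.18 Å for C8-N3 was 0.36 Å too long. Across the ring, at the carbon with the hydrogen, the reactant minimum has an N4-C1 distance of 1.51 Å at the reactant end of the path, and the saddle point has an N4-C1 distance of 1.83 Å at the transition state. The forecast of 1.95 Å for N4-C1 was 0.12 Å too long, which counts as a hit. Set against each other, C8-N3 at the transition state, 1.82 Å, and N4-C1, 1.83 Å, are about the same.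

How much bonding remains in those two? Here bond orders are Wiberg bond orders in the IAO basis and charges are IAO charges, at B3LYP-D3(BJ)/def2-SVP. The saddle point carries a C8-N3 bond order of 0.56 at the transition state and an N4-C1 bond order of 0.58. What about the bonds of the ring that stay? The structure has a C8-N9 bond order of 1.25, a C5-N9 bond order of 1.59 and a C1-C5 bond order of 1.24. The departing nitrogen pair has an N3-N4 bond order of 2.33.

How far along the way is that? C8-N3 has covered 39% of the way to its product bond order, and N4-C1 has covered 39% of the way to its product bond order. On average the two breaking bonds stand at 39% of their change in bond order. The blind forecast that the transition state would be early holds: this is an early transition state.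

Between the two breaking bonds, C8-N3 and N4-C1 are about equally far along at the transition state, and along the path C8-N3 and N4-C1 change together. The pair comes out with a synchronicity of 1.00 at the transition state. Of the stretching of the two breaking bonds in the imaginary mode, C8-N3 makes up 48%.

The azo nitrogens start as N3 with a charge of -0.11 e at the reactant end of the path and N4 with a charge of -0.11 e. At the saddle point there are N3 with a charge of -0.08 e at the transition state and N4 with a charge of -0.07 e.

Last, the energies. What follows is enthalpy at M06-2X/def2-TZVP on geometries from B3LYP-D3(BJ)/def2-SVP in the gas phase wherever nothing else is named, with each barrier counted from the minimum at the reactant end of the path. For the overall step the calculation has a reaction energy of -40.9 kcal/mol in enthalpy between the minima at the two ends of the path at M06-2X/def2-TZVP//B3LYP-D3(BJ)/def2-SVP in the gas phase. The climb to the saddle point comes out as a barrier in enthalpy above the minimum at the reactant end of the path at M06-2X/def2-TZVP//B3LYP-D3(BJ)/def2-SVP in the gas phase that comes to 7.9 kcal/mol. The blind forecast of 22.0 kcal/mol for the barrier in enthalpy above the minimum at the reactant end of the path at M06-2X/def2-TZVP//B3LYP-D3(BJ)/def2-SVP in the gas phase was 14.1 kcal/mol too high.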